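As drawn in `CC[N:2]=[N+:3]=[N-:5].C[C:8](C=O)=[CH2:7]>>CC[N:2]1[N:3]=[N:5][CH2:7][C@@:8]1(C)C=O`, an ethyl group sits on N2 of ethyl azide, the substituted end of its chain of three nitrogens. N3, in the middle of that chain, carries a formal positive charge, and N5, at the open end, carries a formal negative charge. The second molecule is an alkene with two different ends: C7 is a bare methylene end, while C8 bears a methyl group and an aldehyde group, the carbonyl carbon of which is bonded directly to C8. The azide adds across the carbon-carbon double bond through its two end nitrogens. Two bonds form in the same step: N2-C8 forms between the substituted nitrogen and the substituted alkene carbon, and N5-C7 forms between the open end of the azide and the methylene end. C8-C7 drops to a single bond, and N2-N3 drops to a single bond. No bond breaks as drawn. The product holds a new ring of five atoms, three nitrogens and two carbons. The formal charges on N3 and N5 are gone, and C8 now bears four different groups: methyl, aldehyde, N2 and C7. For this reaction's class there is a card (the numbers of one class's reactions, counted together), made from 31 reactions that we computed ourselves; as drawn, each is a 1,3-dipolar cycloaddition of an azide to an alkene; these reactions all pair an azide with 1,1-dicyanoethene or a 1,1-disubstituted alkene; the card takes, of each reaction, the path that bonds the substituted carbon of the alkene to the substituted nitrogen of the azide. Measured from the separated molecules, every barrier here is an electronic energy at ωB97M-V/def2-TZVP//B3LYP-D3(BJ)/def2-SVP in the gas phase. The card's barriers: median 17.8 kcal/mol; eight in ten from 16.0 kcal/mol to 20.4 kcal/mol. Tried on its own members, each left out in turn, the median of the others misses the calculated barrier by 1.3 kcal/mol on the mean; 77% of these estimates lie within two kcal/mol. Left out in its turn, this reaction is given 17.7 kcal/mol. Computed for this reaction itself, the barrier is 17.8 kcal/mol. This barrier lies inside the span in which eight of ten of the card's barriers lie. The estimate is 0.1 kcal/mol too low; this miss is smaller than the card's mean error, 1.3 kcal/mol. At the saddle point, in eight of ten of the card's reactions N2-C8 measures between 2.17 Å and 2.32 Å; the card's estimate is 2.21 Å, the calculated length 2.18 Å; in eight of ten of the card's reactions N5-C7 measures between 1.88 Å and 2.10 Å; the card's estimate is 2.02 Å, the calculated length 2.02 Å. Of the two forming bonds, estimate and calculation have the same one as the longer: N2-C8.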